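Bonds to make and break, labels as in the drawing: `FC(F)(F)[C:2]#[N+:7][S-:1].CO[C@H](C)[CH:6]=[O:8]>>CO[C@H](C)[C@@H:6]1[C:2](C(F)(F)F)=[N:7][S:1][O:8]1`. The step drawn here, read from left to right, is a 1,3-dipolar cycloaddition of a nitrile sulfide to a carbonyl group. This way round is one of two ways in which these two partners could add; calculation alone does not settle which way such partners take in an experiment. Two bonds form: C2-C6 joins the nitrile carbon to the carbonyl carbon, and S1-O8 joins the sulfur end to the carbonyl oxygen. No bond is drawn as breaking outright. In the nitrile sulfide, C2 carries the trifluoromethyl group and a triple bond to N7, N7 bears the formal plus charge, and S1, the terminal atom, bears the formal minus charge. The other molecule is an aldehyde: C6 carries one hydrogen, a double bond to O8, and a carbon that bears a methoxy group, a methyl group and a hydrogen, with its configuration drawn. In the product, C2-N7 is drawn as a double bond, C6-O8 drops to a single bond, and neither formal charge remains. C6, C2, N7, S1 and O8 make up a five-membered ring, and C6 is now drawn with a configuration of its own. One level serves throughout, B3LYP-D3(BJ)/def2-SVP, and the energies are electronic; every barrier is taken from the separated molecules; nothing was optimised in a solvent model: the gas-phase geometries are kept, and the energy in such a model is computed on them as they are. This step has a barrier of 5.7 kcal/mol in the gas phase and one of 7.7 kcal/mol in a conductor-like polarizable continuum model of acetonitrile; that makes a shift of +2.0 kcal/mol. Across the 49 steps counted in this class, eight of ten shifts lie from +2.1 kcal/mol to +5.4 kcal/mol, around a median of +3.8 kcal/mol; this step does not belong to those counted and lies below that span; like most steps that carry a note of their own, this step was left out of the count. With a further step of the class in view, add 3.8 kcal/mol to the value in the gas phase, and the result estimates that step's barrier in the conductor-like model of acetonitrile, in most cases within 1.7 kcal/mol, the span's greatest distance from the median; what the margin covers is the shift's spread among the counted steps, not a model's error. With this step's own numbers the rule reads 5.7 kcal/mol plus 3.8 kcal/mol, or 9.5 kcal/mol, and the calculation in the conductor-like model of acetonitrile has 7.7 kcal/mol, and that leaves 1.8 kcal/mol, outside the margin; with nothing added the gap would be 2.0 kcal/mol.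

How often such an estimate holds was counted on some computed cases of the class; for further cases it may hold less often.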